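How large is the gap between two kinds of calculation for the barrier of this step, where does the step stand in its class, and what allowance does a next step of the class need? Amino groups sit on or next to the reacting carbons in `[H]/[N:1]=[CH:9]\N.C[CH:6]([NH2:4])[CH2:8]N>>[H]/[N:4]=[CH:6]\C.N[CH:9]([NH2:1])[CH2:8]N`. The left-hand molecule is formamidine: C9 bears one hydrogen and an amino group and is joined by a double bond to N1, which bears one hydrogen. The right-hand molecule is a diamine on a three-carbon chain. Its C6 bears a methyl group, one hydrogen and N4, an amino nitrogen with H4 as one of its two hydrogens, and its C8, next to C6, is a methylene carbon with the second amino group. All the molecules are neutral as drawn.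

A class means here the same pattern of bonds that form, break or change their order, between the same elements; its members are steps of two public data sets, computed anew.

Two bonds break: C8-C6, the carbon-carbon bond in the chain of the diamine, and H4-N4, one of the two bonds from N4 to hydrogen. Two bonds form: C9-C8 joins the methylene carbon to the amidine carbon, and N1-H4 places H4 on the imine nitrogen of formamidine. In the same step C6-N4 rises to a double bond and C9-N1 drops to a single bond. At the saddle point the reacting atoms form a ring of six atoms, running N1, H4, N4, C6, C8, C9 and back to N1. The amino group on C9, the amino group on C8 and the methyl group on C6 stand outside the bonds that change and stay on their carbons. The products are the imine `[H]/[N:4]=[CH:6]\C`, where N4 now bears one hydrogen, and `N[CH2:8][CH:9](N)[NH2:1]`, where C9 now bears two amino groups, one hydrogen and the aminomethyl group.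

Gas phase, electronic energies, barriers from the separated molecules; the geometries come from B3LYP-D3(BJ)/def2-SVP. At M06-2X/def2-TZVP this step's barrier is 70.4 kcal/mol, at ωB97M-V/def2-TZVP 71.9 kcal/mol: a move by +1.5 kcal/mol. The 88 steps of its class computed alike show +1.9 kcal/mol in the median for that change, eight of ten between +0.4 kcal/mol and +2.6 kcal/mol: this step lies inside that span. Add the class's median to a barrier at M06-2X/def2-TZVP: in eight of ten or more of these steps the sum lay within 1.5 kcal/mol of the barrier at ωB97M-V/def2-TZVP; on a next step of the class allow for as much. For this step too the sum came within the allowance: 72.3 kcal/mol, 0.4 kcal/mol from its barrier at ωB97M-V/def2-TZVP; taken as it is, the barrier at M06-2X/def2-TZVP misses that at ωB97M-V/def2-TZVP by 1.5 kcal/mol; this step is one of the 88 steps counted.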